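`CC(C)(C)C=[C:4]=[O:9].C[C:1](Cl)=[C:2]=O`

Start with what you can read off the board. In one molecule, C1 carries a methyl group and a chlorine, and it is double-bonded to C2, which in turn is double-bonded to an oxygen. In the other molecule, C4 sits in the middle of a cumulated chain: it is double-bonded to O9 on one side and to a carbon bearing a tert-butyl group on the other.

Here is the step as drawn: `CC(C)(C)C=[C:4]=[O:9].C[C:1](Cl)=[C:2]=O>>CC(C)(C)/C=[C:4]1\[O:9][C:2](=O)[C@@:1]1(C)Cl`.

The step drawn here, read from left to right, is a [2+2] cycloaddition of two ketenes to a 4-alkylidene beta-lactone (the diketene type).

Which bonds must change? Two bonds form, C1-C4 and C2-O9. C1-C2 drops to a single bond, and C4-O9 drops to a single bond. The product as drawn holds a four-membered ring. The methyl group and the chlorine share one ring carbon, and the tert-butyl group stands on the carbon of a double bond outside the ring.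

What would someone with only these drawings expect? We have a blind forecast to go on. The forecaster reasoned that ketenes were polarised, with the central carbon electrophilic and the terminal carbon the nucleophilic end. It reasoned that C1 would therefore attack C4 as the natural first event. The forecaster argued that the methyl group on C1 would help this attack and that the chlorine would blunt it. O9 should then take on enolate-like character and C2 should become an acylium-like centre. The forecaster concluded that C1-C4 would change before C2-O9, with the ring closing at little further cost. It pictured a single transition state on a path that would run in two stages. The forecaster judged that the transition state would be central, with the first bond largely made and the second not. The forecaster thought that ketene dimerisations were not fast and that the chlorine and the tert-butyl group would both add to the barrier. It assumed that the polarisation of both partners would keep the barrier within bounds.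

Now turn to the calculation and walk along the path from the reactant end. The level is B3LYP-D3(BJ)/def2-SVP in the gas phase and the energies are given in electronic energy, unless something else is named; a barrier is counted from the complex of the two partners. The charges are IAO charges and the bond orders are of Wiberg's kind, in the IAO basis.

Keep your eyes on two contacts all the way, C1-C4 and C2-O9. What do they look like on the climb? At 26% of the stretch of the path in which the bonds change the electronic energy at B3LYP-D3(BJ)/def2-SVP in the gas phase is 20.5 kcal/mol above the complex of the two partners, with C1-C4 at 1.88 Å (bond order 0.45), C2-O9 at 2.66 Å (0.07).

Where is the top of the climb? The transition state comes at 31% of the stretch of the path in which the bonds change. And how high is it? The calculation gives a barrier in electronic energy above the complex of the two partners at B3LYP-D3(BJ)/def2-SVP in the gas phase that comes to 20.9 kcal/mol. Beside that stands a barrier in electronic energy above the complex of the two partners at ωB97M-V/def2-TZVP//B3LYP-D3(BJ)/def2-SVP in the gas phase that comes to 22.2 kcal/mol. On the height of the climb, the blind forecast of 27.0 kcal/mol for the barrier in electronic energy above the complex of the two partners at B3LYP-D3(BJ)/def2-SVP in the gas phase came out 6.1 kcal/mol too high.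

How do the two contacts compare at the top? At the transition state, C1-C4 is further along than C2-O9. The blind forecast that the transition state would be central does not hold: judged by how far the bond changes have come, the transition state is early.

Now the question of timing: do the two bonds change together, or one after the other? Take each bond in turn. C1-C4 reaches half of its change at 27% of the stretch of the path in which the bonds change. C2-O9 reaches half of its change at 69% of that stretch. As to the sequence, the blind forecast that C1-C4 would change before C2-O9 along the path holds: along the path C2-O9 lags behind C1-C4.

What of the shape of the whole path? The forecast that the path would run in two stages does not hold: the path has a single stage.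

Make one more stop on the walk and look at the same two bonds again. What are their lengths and bond orders there? At 99% of the stretch of the path in which the bonds change the electronic energy at B3LYP-D3(BJ)/def2-SVP in the gas phase is 13.6 kcal/mol below the complex of the two partners, with C1-C4 at 1.51 Å (bond order 0.95), C2-O9 at 1.42 Å (0.93). At 99% of that stretch the path is not yet at its end: the energy there lies 14.7 kcal/mol above the minimum at the product end of the path. The step has a reaction energy of -28.3 kcal/mol in electronic energy between the minima at the two ends of the path at B3LYP-D3(BJ)/def2-SVP in the gas phase.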